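I start with what is drawn. One molecule is `C[C:6](=[O:4])[CH:5]=[C:8]=[O:1]`. C6 carries a methyl group and the acyl oxygen O4. C5 bears one hydrogen and stands between C6 and C8. C8 is the ketene carbon, with O1 on it. The other molecule is `Clc1ccc([C:10]#[CH:3])cc1`. C10 carries the para-chlorophenyl ring. C3 is the terminal alkyne carbon and carries a hydrogen.

Which atoms must meet? A ring has to close through O4, C6, C5, C8 and the two alkyne carbons. O4 and C8 are the two ends that reach the alkyne. I see two ways to lay the alkyne across them.

One way I write out in full: `C[C:6](=[O:4])[CH:5]=[C:8]=[O:1].Clc1ccc([C:10]#[CH:3])cc1>>C[c:6]1[o:4][cH:3][c:10](-c2ccc(Cl)cc2)[c:8](=[O:1])[cH:5]1`. Here C8-C10 forms and O4-C3 forms. The aryl-bearing carbon C10 is then bonded to the ketene carbon, in `Cc1cc(=O)c(-c2ccc(Cl)cc2)co1`. This is the path named substituted carbon at ketene carbon.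

The other way turns the alkyne round: `C[C:6](=[O:4])[CH:5]=[C:8]=[O:1].Clc1ccc([C:10]#[CH:3])cc1>>C[c:6]1[o:4][c:10](-c2ccc(Cl)cc2)[cH:3][c:8](=[O:1])[cH:5]1`. Here C8-C3 forms and O4-C10 forms. The aryl-bearing carbon C10 is then bonded to the acyl oxygen, in `Cc1cc(=O)cc(-c2ccc(Cl)cc2)o1`. This is the path named substituted carbon at acyl oxygen. Each drawn product holds a six-membered ring with one oxygen in it.

What would one expect from the structures alone? The forecaster reasoned that C8 would be the strongly electrophilic end of the oxa-diene. It reasoned that O4 would be the nucleophilic end. It reasoned that C3 would be the nucleophilic alkyne carbon. It expected that positive charge at C10 would be stabilized by the aryl ring. The forecaster expected that the ketene carbon path would suffer a mismatch in charge, with positive charge placed on an unstabilized terminal carbon. The forecaster expected that the acyl oxygen path would have everything matched. The forecaster expected that the acyl oxygen path would have the clearly lower barrier. It judged that the margin would be of the size typical for polarity-controlled cycloadditions with an aryl alkyne.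

Now the convention for energies: energies are given in electronic energy at ωB97M-V/def2-TZVP//B3LYP-D3(BJ)/def2-SVP in the gas phase, unless something else is named, and a barrier is counted from the separated molecules. The blind forecast that the substituted carbon at acyl oxygen path would have the lower barrier holds: the barrier in electronic energy above the separated molecules at ωB97M-V/def2-TZVP//B3LYP-D3(BJ)/def2-SVP in the gas phase on the substituted carbon at acyl oxygen path, 19.7 kcal/mol, is lower than that on the substituted carbon at ketene carbon path, 25.1 kcal/mol. On the size of the gap, the blind forecast of 5.0 kcal/mol for the gap by which the substituted carbon at acyl oxygen path would lie below the other, both barriers taken in electronic energy above the separated molecules at ωB97M-V/def2-TZVP//B3LYP-D3(BJ)/def2-SVP in the gas phase, came out 0.4 kcal/mol too small, which counts as a hit.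

So where do I stand? The substituted carbon at acyl oxygen path is favoured over the substituted carbon at ketene carbon path, of the paths computed: the barrier in electronic energy above the separated molecules at ωB97M-V/def2-TZVP//B3LYP-D3(BJ)/def2-SVP in the gas phase of the substituted carbon at ketene carbon path lies 5.4 kcal/mol above that of the substituted carbon at acyl oxygen path. A second pair of barriers goes beside these: the barrier in electronic energy above the separated molecules at B3LYP-D3(BJ)/def2-SVP in the gas phase on the substituted carbon at ketene carbon path, 17.0 kcal/mol, is higher than that on the substituted carbon at acyl oxygen path, 10.5 kcal/mol. What about the products? The reaction energy in electronic energy between the separate, relaxed molecules of the two sides at ωB97M-V/def2-TZVP//B3LYP-D3(BJ)/def2-SVP in the gas phase on the substituted carbon at acyl oxygen path, -57.3 kcal/mol, is lower than that on the substituted carbon at ketene carbon path, -55.5 kcal/mol.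

Now I look inside the transition states. Charges are IAO charges and bond orders are Wiberg bond orders in the IAO basis, at B3LYP-D3(BJ)/def2-SVP. Where on the path do they stand? The transition state is early in both paths. And the forming bonds, on average? The mean share of their change in bond order that the two forming bonds have made at the transition state of the substituted carbon at acyl oxygen path, 24%, and that at the transition state of the substituted carbon at ketene carbon path, 24%, are about the same. How evenly are the two new bonds shared out? The synchronicity at the transition state of the substituted carbon at ketene carbon path, 0.96, is larger than that at the transition state of the substituted carbon at acyl oxygen path, 0.03. I take each pair of forming bonds on its own. C8-C10 and O4-C3 are about equally far along at the transition state of the substituted carbon at ketene carbon path. Now the other pair. At the transition state of the substituted carbon at acyl oxygen path, C8-C3 is further along than O4-C10.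

Next come the charges, atom by atom. C8 receives a new bond on both paths. The charge on C8 at the transition state of the substituted carbon at acyl oxygen path, 0.38 e, is more negative than that at the transition state of the substituted carbon at ketene carbon path, 0.44 e. I move to the alkyne carbons. The calculation has C3 with a charge of -0.05 e at the transition state of the substituted carbon at ketene carbon path, beside C10 with a charge of -0.11 e. I turn to the other path and find C10 with a charge of 0.12 e at the transition state of the substituted carbon at acyl oxygen path, beside C3 with a charge of -0.18 e. O4 remains. The charge on O4 at the transition state of the substituted carbon at ketene carbon path, -0.42 e, is more positive than that at the transition state of the substituted carbon at acyl oxygen path, -0.50 e. And the charge on O4 beside the barrier?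

In this pair the lower barrier in electronic energy above the separated molecules at ωB97M-V/def2-TZVP//B3LYP-D3(BJ)/def2-SVP in the gas phase goes with the more negative charge on O4 at the transition state.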